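`[BH3-:4][NH3+:8].Fc1ccc([C:2](C2CC2)=[O:9])cc1`

The carbonyl carbon C2 of the ketone `[O:9]=[C:2](c1ccc(F)cc1)C1CC1` carries a cyclopropyl group on one side and a para-fluorophenyl group on the other, and the oxygen O9 is joined to C2 by a double bond. The reacting carbon therefore has two carbon groups on it and no hydrogen. The cyclopropyl group is a three-membered ring attached through one of its carbons; the aryl group is a six-membered ring with fluorine para to C2. Its partner `[BH3-:4][NH3+:8]` is ammonia borane. B4 carries three hydrogens and a formal minus charge, N8 carries three hydrogens and a formal plus charge, and B4 and N8 are bonded to each other. One hydrogen on B4 is named H4, and one on N8 is named H8.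

The whole change as drawn is `[BH3-:4][NH3+:8].Fc1ccc([C:2](C2CC2)=[O:9])cc1>>[BH2:4][NH2:8].Fc1ccc([C@H:2](C2CC2)[OH:9])cc1`. Going from left to right, the boron hydrogen H4 ends on the carbonyl carbon and the nitrogen hydrogen H8 ends on the carbonyl oxygen. The ketone becomes the alcohol `[OH:9][C@H:2](c1ccc(F)cc1)C1CC1`, in which C2 has four different groups: the former H4, the hydroxyl oxygen O9, the cyclopropyl group and the para-fluorophenyl group. One configuration at C2 is drawn. The ammonia borane becomes `[BH2:4][NH2:8]`, where B4 and N8 each carry two hydrogens and neither atom has a formal charge as drawn. All of this is one reaction step, with one saddle point between the two sides. For anyone planning this reduction, the question is plain: how high is the barrier?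

Energies are electronic, at B3LYP-D3(BJ)/def2-SVP; the barrier is counted from the complex of the two partners; each number in a solvent rests on single points at the gas-phase geometries and is set against the gas phase; 0.5 kcal/mol or less counts as about the same. For carrying H4 and H8 over to the ketone, the calculation gives a barrier of 15.5 kcal/mol in the gas phase. For acetonitrile, the conductor-like model raises the barrier by 4.5 kcal/mol; SMD raises it by 6.0 kcal/mol. C2 and O9 are the two ketone atoms that take up a hydrogen. For toluene, the conductor-like model raises the barrier by 2.5 kcal/mol; SMD raises it by 2.8 kcal/mol. B4 and N8 are the two atoms that give one up. In the conductor-like model the barrier comes out 2.0 kcal/mol higher in acetonitrile than in toluene. By charge is meant the IAO charge. The named atoms are the carbonyl carbon C2, the carbonyl oxygen O9, boron B4, nitrogen N8 and the two transferred hydrogens H8 and H4: H8-N8 and B4-H4 break, H8-O9 and H4-C2 form, and C2-O9 drops to a single bond. At the transition state the named atoms bear 0.12 e less charge, signs aside, than at the reactant end of the path. In every 100 steps computed alike whose named atoms bear over 0.10 e less charge, signs aside, at the transition state, acetonitrile in the conductor-like model lowers the barrier in 31, raises it in 34 and leaves it about the same in 35: this step belongs to the 34 with the higher barrier; in SMD acetonitrile raises this step's barrier.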